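The step is drawn as `Clc1ccc([CH:7]=[N+:3]=[N-:9])cc1.CC(=O)[C:8]#[CH:5]>>CC(=O)[C:8]1=[CH:5][N:9]=[N:3][C@@H:7]1c1ccc(Cl)cc1`, and the groups can be read off at each reacting atom: C7 bears a hydrogen and a phenyl ring with chlorine at its para position, C8 bears an acetyl group, C5 bears a hydrogen, and N3 and N9 bear no substituent. The step drawn here, read from left to right, is a 1,3-dipolar cycloaddition of a diazo compound to an alkyne.

What are the two molecules? The diazo compound is `Clc1ccc([CH:7]=[N+:3]=[N-:9])cc1`: C7 is doubly bonded to N3, N3 is doubly bonded to N9, and the drawing puts a formal positive charge on N3 and a formal negative charge on N9. The alkyne is `CC(=O)[C:8]#[CH:5]`: C8 and C5 are joined by a triple bond, and the carbonyl carbon of the acetyl group stands next to C8.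

Which atoms of the two molecules become bonded? The carbon end of the diazo compound joins the acetyl-bearing alkyne carbon: C7-C8 forms. The terminal nitrogen joins the terminal alkyne carbon: N9-C5 forms. Two bonds form, each linking one molecule to the other.

What happens to the bonds already present? C7-N3 drops to a single bond. C8-C5 drops to a double bond. Between N3 and N9 the drawings show a double bond on both sides of the arrow.

What is new in the product? The product `CC(=O)[C:8]1=[CH:5][N:9]=[N:3][C@@H:7]1c1ccc(Cl)cc1` contains a five-membered ring of three carbons and two nitrogens, uncharged as drawn, with the aryl ring and the acetyl group on neighbouring ring carbons. C7 is now a stereocentre.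

Gas phase, electronic energies, barriers from the separated molecules; the geometries come from B3LYP-D3(BJ)/def2-SVP.

Between B3LYP-D3(BJ)/def2-SVP and B3LYP-D3(BJ)/def2-TZVP this step's barrier moves by +2.6 kcal/mol: from 6.1 kcal/mol to 8.7 kcal/mol. The class's own record, 226 steps computed alike: a median move of +2.8 kcal/mol, eight of ten from +1.8 kcal/mol to +4.6 kcal/mol: this step lies inside that span. For a next step of this class computed alike: add the class's median to the barrier at B3LYP-D3(BJ)/def2-SVP and allow for 1.8 kcal/mol: so near the sum came to the barrier at B3LYP-D3(BJ)/def2-TZVP in eight of ten or more of these steps. For this step too the sum came within the allowance: 8.9 kcal/mol, 0.2 kcal/mol from its barrier at B3LYP-D3(BJ)/def2-TZVP.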